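On seeing `C[C:5]1([CH3:6])[O:7][CH:1]1[CH:2]=[C:9]=N`, the forecaster thought of an epoxide that opens while a methyl group moves. You can read the bookkeeping off the drawing yourself. The three-membered ring holds C1, C5 and O7. C5 carries the methyl carbon C6. C1 is tied to C2, and C2 to the cumulated carbon C9, which bears the nitrogen. In the product, `[H]/N=[C:9](/[CH:2]=[CH:1]\[C:5](C)=[O:7])[CH3:6]`, C1-O7 is broken, C6-C5 is broken, and C6-C9 is a new bond. The reacting atoms close a ring of six at the transition state.

How did the reasoning go from there? The forecaster reasoned that cleavage of the ring bond to oxygen would put positive character on C1. It reasoned that this character would spread to C9, and that the nitrogen lone pair would make C9 the landing place for the methyl group. The ring opening was expected to run ahead of the methyl transfer, since the forecaster thought that it creates the electrophile that the methyl group needs. So the oxygen bond should be stretched past a normal single bond at the saddle point, while the new carbon-carbon contact should still be long. The forecaster judged that one bond mostly broken and another only beginning to form, with a product expected to lie downhill, should give a central transition state. What about the height? The forecaster argued that the long journey of the methyl group across the chain would keep the barrier high, and that charge separation with no acid present would add to it.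

Now to the optimised saddle point, and you may start with the geometry. For the new bond the calculation finds C6-C9 at 2.30 Å at the transition state, against C6-C9 at 1.51 Å at the product end of the path. The blind forecast of 2.30 Å for C6-C9 at the transition state came out exactly right, which counts as a hit. And the ring bond to oxygen? It starts with C1-O7 at 1.43 Å at the reactant end of the path and the saddle point has C1-O7 at 2.21 Å at the transition state. On that distance, the forecast of 2.12 Å for C1-O7 came out 0.09 Å too short, which counts as a hit. The bond that the methyl group leaves shows C6-C5 at 1.89 Å.

How far has each bond come? A word on definitions: charges are IAO charges and bond orders are Wiberg bond orders in the IAO basis, at B3LYP-D3(BJ)/def2-SVP. By that count, C1-O7 has made 85% of its change in bond order at the transition state. C6-C5 has made 42% of its change in bond order, and C6-C9 has made 25% of its change in bond order. The three forming and breaking bonds have made 51% of their change in bond order on average. As to where the saddle point lies on the way, the blind forecast that the transition state would be central holds: this is a central transition state.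

What moves in the imaginary mode? The structure has a single imaginary frequency of 681i cm-1. Of the stretching of the three forming and breaking bonds in the imaginary mode, C6-C5 makes up 63%. Of the stretching of the three forming and breaking bonds in the imaginary mode, C1-O7 makes up 5%.

That leaves the energies, and you need the convention for them: barriers are counted from the minimum at the reactant end of the path; unless something else is named they are given in electronic energy, in the gas phase, at ωB97M-V/def2-TZVP//B3LYP-D3(BJ)/def2-SVP. The two ends of the path are separated by a reaction energy of -26.5 kcal/mol in electronic energy between the minima at the two ends of the path at ωB97M-V/def2-TZVP//B3LYP-D3(BJ)/def2-SVP in the gas phase. How high is the climb? The computed answer is a barrier in electronic energy above the minimum at the reactant end of the path at ωB97M-V/def2-TZVP//B3LYP-D3(BJ)/def2-SVP in the gas phase that comes to 69.0 kcal/mol. The blind forecast of 36.0 kcal/mol for the barrier in electronic energy above the minimum at the reactant end of the path at ωB97M-V/def2-TZVP//B3LYP-D3(BJ)/def2-SVP in the gas phase came out 33.0 kcal/mol too low.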